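`[CH2:1]=[CH:5]/[CH:8]=[CH:7]\[CH3:2]`

Let us start with the bonds. H2-C1 forms and H2-C2 breaks, so one hydrogen travels from one end of a five-carbon chain to the other. We draw the starting material as `[CH2:1]=[CH:5]/[CH:8]=[CH:7]\[CH3:2]` and what comes out of the step as `[CH3:1]/[CH:5]=[CH:8]\[CH:7]=[CH2:2]`. The chain runs C1, C5, C8, C7, C2, with H2 on C2 at the start and on C1 at the end.

The double bonds have to move along with the hydrogen. In the drawing, C5-C1 drops to a single bond and C7-C8 drops to a single bond. In turn, C8-C5 rises to a double bond and C2-C7 rises to a double bond. That makes six bonds that change in the same step.

Now we strip the labels away. Both sides read `C=C/C=C\C`. The step turns the molecule into itself, with only the labels telling us that anything has happened.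

What do we want to know at the whiteboard? How high is the saddle point above the reactant? And how much does that number move when we keep the geometries and change the functional or the basis set?

We need a convention for the energies here: the level is B3LYP-D3(BJ)/def2-SVP in the gas phase and the energies are given in electronic energy, unless something else is named; a barrier is counted from the reactant at its lowest located minimum. The saddle point and the minima on both sides of it are optimised at that level, and every other level is a single point on those same structures.

For the height of the saddle point, the calculation gives a barrier of 36.2 kcal/mol in electronic energy above the reactant at its lowest located minimum at B3LYP-D3(BJ)/def2-SVP in the gas phase. We stay with this functional and change the basis set, and the calculation gives a barrier of 37.5 kcal/mol in electronic energy above the reactant at its lowest located minimum at B3LYP-D3(BJ)/def2-TZVP//B3LYP-D3(BJ)/def2-SVP in the gas phase. We change the functional next, and the calculation gives a barrier of 38.8 kcal/mol in electronic energy above the reactant at its lowest located minimum at M06-2X/6-31G(d)//B3LYP-D3(BJ)/def2-SVP in the gas phase. With the remaining functional the calculation gives a barrier of 37.8 kcal/mol in electronic energy above the reactant at its lowest located minimum at ωB97X-D/def2-SVP//B3LYP-D3(BJ)/def2-SVP in the gas phase.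

The reaction energy is the other quantity we can ask for. What does a step that returns the same molecule give? At the geometry's own level the calculation gives a reaction energy of 0.0 kcal/mol in electronic energy between the separate, relaxed molecules of the two sides at B3LYP-D3(BJ)/def2-SVP in the gas phase.

Now we write the shifts beside the barriers, in the same order of levels. For the change of basis set, the calculation says that going from B3LYP-D3(BJ)/def2-SVP to B3LYP-D3(BJ)/def2-TZVP//B3LYP-D3(BJ)/def2-SVP, in electronic energy in the gas phase, raises the barrier, counted from the reactant at its lowest located minimum, by 1.3 kcal/mol. For the second functional on our board, it says that going from B3LYP-D3(BJ)/def2-SVP to M06-2X/6-31G(d)//B3LYP-D3(BJ)/def2-SVP, in electronic energy in the gas phase, raises the barrier, counted from the reactant at its lowest located minimum, by 2.7 kcal/mol. For the third, it says that going from B3LYP-D3(BJ)/def2-SVP to ωB97X-D/def2-SVP//B3LYP-D3(BJ)/def2-SVP, in electronic energy in the gas phase, raises the barrier, counted from the reactant at its lowest located minimum, by 1.6 kcal/mol.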